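The ring in which the bonds change holds five atoms, and the drawing names them: `C[N:6]=[N+:2]=[N-:5].C[C:1]#[C:9]c1cccc(Cl)c1>>C[n:6]1[n:2][n:5][c:1](C)[c:9]1-c1cccc(Cl)c1`. N6, N2 and N5 come from `C[N:6]=[N+:2]=[N-:5]`; C1 and C9 come from `C[C:1]#[C:9]c1cccc(Cl)c1`. Two new bonds form, N6-C9 and N5-C1, and the ring closes. In the product N6 carries the methyl group, C9 the chlorophenyl ring and C1 a second methyl group. As drawn, from left to right, this step is a 1,3-dipolar cycloaddition of an azide to an alkyne.

A sceptic asks what a quoted barrier for this step is a barrier of. Which kind of energy is meant? How far does the number move with the kind of energy, with the level of theory and with the medium?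

To start with, a convention has to be fixed: the level is ωB97M-V/def2-TZVP//B3LYP-D3(BJ)/def2-SVP in the gas phase, the energies are given in electronic energy and a barrier is counted from the separated molecules, unless something else is named. On that footing the calculation finds a barrier of 20.2 kcal/mol at ωB97M-V/def2-TZVP//B3LYP-D3(BJ)/def2-SVP in the gas phase, in electronic energy, above the separated molecules.

What happens to this number once the vibrations enter? With zero-point energy counted, the saddle point stands at a barrier of 21.0 kcal/mol at ωB97M-V/def2-TZVP//B3LYP-D3(BJ)/def2-SVP in the gas phase, in electronic energy with zero-point energy, above the separated molecules. The next kind of energy to check is enthalpy, and there the step has a barrier of 20.5 kcal/mol at ωB97M-V/def2-TZVP//B3LYP-D3(BJ)/def2-SVP in the gas phase, in enthalpy, above the separated molecules. Free energy brings a barrier of 34.0 kcal/mol at ωB97M-V/def2-TZVP//B3LYP-D3(BJ)/def2-SVP in the gas phase, in free energy (harmonic, 1 atm), above the separated molecules.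

Soft vibrations raise a further question of treatment. The treatment of low modes after Grimme gives each vibration an entropy between that of a harmonic oscillator and that of a free rotor, closer to the rotor the softer the vibration, while zero-point energy and enthalpy stay harmonic. This treatment yields a barrier of 34.3 kcal/mol at ωB97M-V/def2-TZVP//B3LYP-D3(BJ)/def2-SVP in the gas phase, in free energy (low modes after Grimme, 1 atm), above the separated molecules.

Does the standard state matter as well? The harmonic treatment now gives a barrier of 32.1 kcal/mol at ωB97M-V/def2-TZVP//B3LYP-D3(BJ)/def2-SVP in the gas phase, in free energy (harmonic, 1 M), above the separated molecules. The treatment after Grimme gives a barrier of 32.4 kcal/mol at ωB97M-V/def2-TZVP//B3LYP-D3(BJ)/def2-SVP in the gas phase, in free energy (low modes after Grimme, 1 M), above the separated molecules.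

Now keep the geometries and ask what the method contributes. The barrier in electronic energy above the separated molecules in the gas phase, always with the saddle point and the minima on both sides as optimised at B3LYP-D3(BJ)/def2-SVP, comes to 14.8 kcal/mol at B3LYP-D3(BJ)/def2-SVP, 18.6 kcal/mol at M06-2X/6-31G(d), 18.7 kcal/mol at ωB97X-D/def2-SVP, 22.7 kcal/mol at ωB97X-D/def2-TZVP and 20.2 kcal/mol at ωB97M-V/def2-TZVP. Set against the geometry's own level, from B3LYP-D3(BJ)/def2-SVP to M06-2X/6-31G(d)//B3LYP-D3(BJ)/def2-SVP the barrier, counted from the separated molecules, rises by 3.8 kcal/mol; both barriers are in electronic energy in the gas phase. For a second functional, from B3LYP-D3(BJ)/def2-SVP to ωB97X-D/def2-SVP//B3LYP-D3(BJ)/def2-SVP the barrier, counted from the separated molecules, rises by 3.9 kcal/mol; both barriers are in electronic energy in the gas phase. With that functional and its other basis set, from B3LYP-D3(BJ)/def2-SVP to ωB97X-D/def2-TZVP//B3LYP-D3(BJ)/def2-SVP the barrier, counted from the separated molecules, rises by 7.9 kcal/mol; both barriers are in electronic energy in the gas phase.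

What remains to be known is the effect of a surrounding continuum. At B3LYP-D3(BJ)/def2-SVP, in electronic energy, a conductor-like polarizable continuum model of toluene in place of the gas phase raises the barrier, counted from the separated molecules, by 1.5 kcal/mol. With the second model of that solvent, at B3LYP-D3(BJ)/def2-SVP, in electronic energy, the SMD (solvation model based on density) continuum model of toluene in place of the gas phase moves the barrier, counted from the separated molecules, by 0.7 kcal/mol: the two values count as about the same. For the other solvent, at B3LYP-D3(BJ)/def2-SVP, in electronic energy, a conductor-like polarizable continuum model of acetonitrile in place of the gas phase raises the barrier, counted from the separated molecules, by 2.6 kcal/mol. Its second model completes the comparison: at B3LYP-D3(BJ)/def2-SVP, in electronic energy, the SMD (solvation model based on density) continuum model of acetonitrile in place of the gas phase raises the barrier, counted from the separated molecules, by 1.9 kcal/mol.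

And where does the step lead?

The step shows a -64.9 kcal/mol reaction energy at B3LYP-D3(BJ)/def2-SVP in the gas phase, in electronic energy, between the minima at the two ends of the path.

The same step has a -67.8 kcal/mol reaction energy at ωB97M-V/def2-TZVP//B3LYP-D3(BJ)/def2-SVP in the gas phase, in electronic energy, between the minima at the two ends of the path.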